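`FC(F)[CH2:5][OH:3].CC[C:2](C(F)(F)F)=[O:6]`

The alcohol carbon C5 carries a difluoromethyl group, the hydroxyl oxygen O3 with its hydrogen H3, and the hydrogen H5, while the ketone carbon C2 carries an ethyl group and a trifluoromethyl group, as drawn in `FC(F)[CH2:5][OH:3].CC[C:2](C(F)(F)F)=[O:6]>>FC(F)[CH:5]=[O:3].CC[C@H:2](C(F)(F)F)[OH:6]`. The step drawn here, read from left to right, is an uncatalysed transfer of two hydrogens from an alcohol to a carbonyl group. H5-C5 and O3-H3 break, H5-C2 and H3-O6 form, C5-O3 rises to a double bond and C2-O6 drops to a single bond.

The forecaster reasoned that the partners would have to organise themselves with no metal or base to assist. The trifluoromethyl group next to C2 should make that carbon strongly electrophilic and should bring the barrier below that of a plain dialkyl ketone. It reasoned that the difluoromethyl group next to C5 would make the hydride on that carbon less willing to leave and would offset part of that activation. The forecaster reasoned that passing hydrogen from a primary alcohol to a ketone would normally cost a little energy. It thought that the trifluoromethyl group would destabilise the ketone carbonyl strongly, and that the difluoromethyl group would destabilise the new aldehyde somewhat less. The balance should lie on the side of the products.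

For the energies, unless the sentence names something else, read every energy as electronic energy at ωB97M-V/def2-TZVP on geometries from B3LYP-D3(BJ)/def2-SVP in the gas phase and every barrier as measured from the separated molecules. The calculation arrives at a barrier that comes to 32.3 kcal/mol in electronic energy above the separated molecules at ωB97M-V/def2-TZVP//B3LYP-D3(BJ)/def2-SVP in the gas phase. The blind forecast of 38.0 kcal/mol for the barrier in electronic energy above the separated molecules at ωB97M-V/def2-TZVP//B3LYP-D3(BJ)/def2-SVP in the gas phase proved 5.7 kcal/mol too high.

The same saddle point carries other numbers when the kind of energy changes. The first correction brings in vibrations at their zero point, which leads to a barrier that comes to 29.3 kcal/mol in electronic energy with zero-point energy above the separated molecules at ωB97M-V/def2-TZVP//B3LYP-D3(BJ)/def2-SVP in the gas phase. Enthalpy comes next, with a barrier that comes to 28.5 kcal/mol in enthalpy above the separated molecules at ωB97M-V/def2-TZVP//B3LYP-D3(BJ)/def2-SVP in the gas phase. At B3LYP-D3(BJ)/def2-SVP in the gas phase, enthalpy in place of electronic energy lowers the barrier, counted from the separated molecules, by 3.8 kcal/mol. The free energy of activation is the difference in Gibbs free energy between the saddle point and the separated reactants, the quantity that enters the rate of the step. The step then carries a barrier that comes to 42.9 kcal/mol in free energy (harmonic, 1 atm) above the separated molecules at ωB97M-V/def2-TZVP//B3LYP-D3(BJ)/def2-SVP in the gas phase. At B3LYP-D3(BJ)/def2-SVP in the gas phase, free energy (harmonic, 1 atm) in place of electronic energy raises the barrier, counted from the separated molecules, by 10.6 kcal/mol. The treatment of the low modes leads to a barrier that comes to 43.4 kcal/mol in free energy (low modes after Grimme, 1 atm) above the separated molecules at ωB97M-V/def2-TZVP//B3LYP-D3(BJ)/def2-SVP in the gas phase. A change of standard state brings a barrier that comes to 41.0 kcal/mol in free energy (harmonic, 1 M) above the separated molecules at ωB97M-V/def2-TZVP//B3LYP-D3(BJ)/def2-SVP in the gas phase. With the low modes treated after Grimme as well, the same change brings a barrier that comes to 41.5 kcal/mol in free energy (low modes after Grimme, 1 M) above the separated molecules at ωB97M-V/def2-TZVP//B3LYP-D3(BJ)/def2-SVP in the gas phase.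

A second question concerns the level of theory. With the saddle point and the minima on both sides kept as optimised at B3LYP-D3(BJ)/def2-SVP, the barrier in electronic energy above the separated molecules in the gas phase comes to 21.3 kcal/mol at B3LYP-D3(BJ)/def2-SVP, 29.4 kcal/mol at B3LYP-D3(BJ)/def2-TZVP, 31.4 kcal/mol at M06-2X/def2-TZVP, 31.7 kcal/mol at ωB97X-D/def2-TZVP and 32.3 kcal/mol at ωB97M-V/def2-TZVP. Within one functional, set against B3LYP-D3(BJ)/def2-SVP, B3LYP-D3(BJ)/def2-TZVP//B3LYP-D3(BJ)/def2-SVP raises the barrier, counted from the separated molecules, by 8.1 kcal/mol; both barriers are in electronic energy in the gas phase. Among the other functionals, set against B3LYP-D3(BJ)/def2-SVP, M06-2X/def2-TZVP//B3LYP-D3(BJ)/def2-SVP raises the barrier, counted from the separated molecules, by 10.1 kcal/mol; both barriers are in electronic energy in the gas phase. Likewise, set against B3LYP-D3(BJ)/def2-SVP, ωB97X-D/def2-TZVP//B3LYP-D3(BJ)/def2-SVP raises the barrier, counted from the separated molecules, by 10.4 kcal/mol; both barriers are in electronic energy in the gas phase.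

What remains is where the step leads. The path ends with a 5.9 kcal/mol reaction energy in electronic energy between the minima at the two ends of the path at ωB97M-V/def2-TZVP//B3LYP-D3(BJ)/def2-SVP in the gas phase. The geometry's own level gives a 6.4 kcal/mol reaction energy in electronic energy between the minima at the two ends of the path at B3LYP-D3(BJ)/def2-SVP in the gas phase. The step also shows a 4.0 kcal/mol reaction energy in electronic energy between the separate, relaxed molecules of the two sides at ωB97M-V/def2-TZVP//B3LYP-D3(BJ)/def2-SVP in the gas phase. The blind forecast of -4.0 kcal/mol for the reaction energy in electronic energy between the separate, relaxed molecules of the two sides at ωB97M-V/def2-TZVP//B3LYP-D3(BJ)/def2-SVP in the gas phase proved 8.0 kcal/mol too low.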